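One group is swapped and nothing else: a 4-(methoxycarbonyl)phenyl group in `COC(=O)c1ccc([C@@H]2C=CC2)cc1`, a benzyl group in `C1=C[C@H](Cc2ccccc2)C1`. Both molecules have a four-membered ring with one double bond, and the group is the only substituent on that ring. In the first structure, the benzene ring of the group is bonded straight to the ring carbon, and the ester group stands opposite that point of attachment. In the second, a methylene stands between the two rings, and the benzene ring carries nothing further.

The step, drawn for the 4-(methoxycarbonyl)phenyl member, is `COC(=O)c1ccc([C@@H:6]2[CH:7]=[CH:4][CH2:3]2)cc1>>COC(=O)c1ccc(/[CH:6]=[CH:7]/[CH:4]=[CH2:3])cc1`. The labels tell what has to happen. C6-C3 breaks, and the ring opens. C7-C4 drops to a single bond. C6-C7 rises to a double bond, and C4-C3 rises to a double bond as well. The product is an open-chain diene with the group at one end.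

The group stands on C6 itself, an atom of the bond that breaks. The change therefore sits directly on a reacting atom, while C3, C4 and C7 carry the same atoms in both members. What does this swap do to the height of the barrier? How long is C6-C3 at the transition state in each member? And where does each ring opening end?

Energies come in here: what follows is electronic energy at ωB97M-V/def2-TZVP on geometries from B3LYP-D3(BJ)/def2-SVP in the gas phase wherever nothing else is named, with each barrier counted from the reactant at its lowest located minimum. On the barrier itself, going from the benzyl member to the 4-(methoxycarbonyl)phenyl member lowers the barrier in electronic energy above the reactant at its lowest located minimum at ωB97M-V/def2-TZVP//B3LYP-D3(BJ)/def2-SVP in the gas phase by 4.1 kcal/mol, from 35.7 kcal/mol to 31.6 kcal/mol.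

Now the transition states. The bond to ask about is the one at the site of the change, C6-C3. Here the calculation finds that C6-C3 at the transition state of the benzyl member, 2.15 Å, and that bond at the transition state of the 4-(methoxycarbonyl)phenyl member, 2.15 Å, are about the same.

How far have the bonds moved at that point? Bond orders are Wiberg bond orders in the IAO basis, at B3LYP-D3(BJ)/def2-SVP. On the position along the path, the transition state is central in both members.

Both ring openings end in the open-chain diene, and for that end of the step the reaction energy in electronic energy between the separate, relaxed molecules of the two sides at ωB97M-V/def2-TZVP//B3LYP-D3(BJ)/def2-SVP in the gas phase for the 4-(methoxycarbonyl)phenyl member, -11.7 kcal/mol, is lower than that for the benzyl member, -9.8 kcal/mol.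

The geometries have barriers of their own, and there the barrier in electronic energy above the reactant at its lowest located minimum at B3LYP-D3(BJ)/def2-SVP in the gas phase for the benzyl member, 33.4 kcal/mol, is higher than that for the 4-(methoxycarbonyl)phenyl member, 27.5 kcal/mol.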